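Which groups sit on the reacting atoms, and what has to be known about them? The reaction as drawn is `C[C:3]1=[C:1](c2cccc(Cl)c2)[CH2:4][N:8]=[N:7][CH2:6]1>>C[C:3]([C:1](c1cccc(Cl)c1)=[CH2:4])=[CH2:6].[N:8]#[N:7]`. C3 bears a methyl group, C1 bears a chlorophenyl group, and these two carbons share the double bond of the reactant's ring. C4 and C6 are methylene carbons: C4 is bonded to N8 and C6 to N7, and N7-N8 is a double bond. The ring of the reactant has six members. Which bonds must change can also be read from the drawing. C4-N8 and C6-N7 break, C4-C1 and C3-C6 each rise to a double bond, and C1-C3 drops to a single bond, while N7-N8 becomes the triple bond of dinitrogen.

The step drawn here, read from left to right, is a retro-Diels-Alder loss of dinitrogen from a 3,6-dihydropyridazine to a diene.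

What would one expect before any calculation? The forecaster reasoned that the triple bond of dinitrogen and the conjugated diene would more than repay the two lost carbon-nitrogen bonds. The aryl ring on C1 should extend that conjugation. The forecaster pictured both carbon-nitrogen bonds breaking in one synchronous motion, and it expected that motion to carry the cost of the climb. It reasoned that the methyl and chlorophenyl groups would ease the stretching of those bonds.

How high is the climb, then, and from which zero? The same saddle point can be quoted as several numbers. What follows is electronic energy at ωB97M-V/def2-TZVP on geometries from B3LYP-D3(BJ)/def2-SVP in the gas phase wherever nothing else is named, with each barrier counted from the reactant at its lowest located minimum. The calculation gives a 14.7 kcal/mol barrier in electronic energy above the reactant at its lowest located minimum at ωB97M-V/def2-TZVP//B3LYP-D3(BJ)/def2-SVP in the gas phase. Concerning the height of the climb, the blind forecast of 35.0 kcal/mol for the barrier in electronic energy above the reactant at its lowest located minimum at ωB97M-V/def2-TZVP//B3LYP-D3(BJ)/def2-SVP in the gas phase was 20.3 kcal/mol too high.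

Does that number depend on the method? Keeping the structures of the saddle point and of the minima on both sides as B3LYP-D3(BJ)/def2-SVP gave them, the barrier in electronic energy above the reactant at its lowest located minimum in the gas phase is 11.7 kcal/mol at B3LYP-D3(BJ)/def2-SVP, 10.0 kcal/mol at B3LYP-D3(BJ)/def2-TZVP, 17.6 kcal/mol at ωB97X-D/def2-SVP and 14.7 kcal/mol at ωB97M-V/def2-TZVP. Each move away from the level of the geometries can be asked about on its own. Going from B3LYP-D3(BJ)/def2-SVP to B3LYP-D3(BJ)/def2-TZVP//B3LYP-D3(BJ)/def2-SVP, in electronic energy in the gas phase, lowers the barrier, counted from the reactant at its lowest located minimum, by 1.7 kcal/mol. In the second comparison, going from B3LYP-D3(BJ)/def2-SVP to ωB97X-D/def2-SVP//B3LYP-D3(BJ)/def2-SVP, in electronic energy in the gas phase, raises the barrier, counted from the reactant at its lowest located minimum, by 5.9 kcal/mol.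

What does a continuum around the molecule do to the climb? Four treatments speak to that. First, going from the gas phase to a conductor-like polarizable continuum model of toluene at B3LYP-D3(BJ)/def2-SVP, in electronic energy, raises the barrier, counted from the reactant at its lowest located minimum, by 1.2 kcal/mol. Then, going from the gas phase to the SMD (solvation model based on density) continuum model of toluene at B3LYP-D3(BJ)/def2-SVP, in electronic energy, raises the barrier, counted from the reactant at its lowest located minimum, by 1.8 kcal/mol. Next, going from the gas phase to a conductor-like polarizable continuum model of acetonitrile at B3LYP-D3(BJ)/def2-SVP, in electronic energy, raises the barrier, counted from the reactant at its lowest located minimum, by 2.2 kcal/mol. Finally, going from the gas phase to the SMD (solvation model based on density) continuum model of acetonitrile at B3LYP-D3(BJ)/def2-SVP, in electronic energy, raises the barrier, counted from the reactant at its lowest located minimum, by 3.1 kcal/mol.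

Where does the step lead? The path has a reaction energy in electronic energy between the minima at the two ends of the path at ωB97M-V/def2-TZVP//B3LYP-D3(BJ)/def2-SVP in the gas phase that comes to -35.4 kcal/mol. The geometry level has a reaction energy in electronic energy between the minima at the two ends of the path at B3LYP-D3(BJ)/def2-SVP in the gas phase that comes to -30.3 kcal/mol. The separated products show a reaction energy in electronic energy between the separate, relaxed molecules of the two sides at ωB97M-V/def2-TZVP//B3LYP-D3(BJ)/def2-SVP in the gas phase that comes to -34.7 kcal/mol. The blind forecast of -40.0 kcal/mol for the reaction energy in electronic energy between the separate, relaxed molecules of the two sides at ωB97M-V/def2-TZVP//B3LYP-D3(BJ)/def2-SVP in the gas phase was 5.3 kcal/mol too low.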